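`C[c:2]1[n:8][n:4][n:6](C2CCCC2)[n:7]1`

A methyl group sits on C2 of the ring and a cyclopentyl group on N6. Both are saturated alkyl groups. The ring has five atoms, one carbon and four nitrogens, and N8, N4 and N7 bear no substituent. N7 stands between the two substituted atoms, while N8 and N4 form the opposite side of the ring. No atom of the reactant is drawn with a formal charge. The reaction as drawn is `C[c:2]1[n:8][n:4][n:6](C2CCCC2)[n:7]1>>C[C:2]#[N+:7][N-:6]C1CCCC1.[N:8]#[N:4]`.

As drawn, from left to right, this step is a loss of dinitrogen from a 2,5-disubstituted tetrazole to a nitrile imine.

Two bonds break: C2-N8 and N6-N4. The atoms N8 and N4 make up the dinitrogen molecule `N#N`. The other fragment, `C[C:2]#[N+:7][N-:6]C1CCCC1`, keeps the chain of C2, N7 and N6, with the methyl group at one end and the cyclopentyl group at the other. It is drawn with a triple bond between C2 and N7, a positive formal charge on N7 and a negative formal charge on N6.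

What should such a split cost, and how should it run? The forecaster reasoned that opening this ring would cost a good deal. It thought that the two saturated alkyl groups would change that picture only slightly. The forecaster guessed a figure for the barrier from these considerations. It argued that the stability of dinitrogen would keep the whole step from being strongly uphill. It expected the step to remain endothermic, and that should place the transition state past the midpoint with both bonds partly broken. The forecaster judged such a transition state central.

On timing, the forecaster reasoned that N6-N4 would stretch first and more. It argued that lone pair repulsion should weaken this single bond between two heteroatoms once the ring began to distort. It expected C2-N8 to lag, since that bond should keep partial double character from the ring. The forecaster pictured a concerted but asynchronous path. It saw one transition state and no intermediate, and it concluded that the path would run in one stage.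

Now the path itself, followed from the reactant end. The level is B3LYP-D3(BJ)/def2-SVP in the gas phase and the energies are given in electronic energy, unless something else is named; a barrier is counted from the minimum at the reactant end of the path. The charges are IAO charges and the bond orders are of Wiberg's kind, in the IAO basis.

The place to look is the pair of ring bonds that must break, one at the methyl-bearing carbon and one at the cyclopentyl-bearing nitrogen. 50% into the stretch of the path in which the bonds change, the electronic energy at B3LYP-D3(BJ)/def2-SVP in the gas phase stands at 42.9 kcal/mol above the minimum at the reactant end of the path; C2-N8 is 1.68 Å long (bond order 0.70), N6-N4 is 2.08 Å long (0.45).

Where on the path does the transition state lie? The transition state lies at 58% of the stretch of the path in which the bonds change. How high does the path climb to reach it? The climb comes to a barrier of 44.4 kcal/mol in electronic energy above the minimum at the reactant end of the path at B3LYP-D3(BJ)/def2-SVP in the gas phase. Beside that value stands a barrier of 51.4 kcal/mol in electronic energy above the minimum at the reactant end of the path at ωB97M-V/def2-TZVP//B3LYP-D3(BJ)/def2-SVP in the gas phase.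

As for the height, the blind forecast of 42.0 kcal/mol for the barrier in electronic energy above the minimum at the reactant end of the path at B3LYP-D3(BJ)/def2-SVP in the gas phase lies 2.4 kcal/mol under the calculated value. The blind forecast that the transition state would be central does not hold: judged by how far the bond changes have come, the transition state is late. The shape of the path comes next: the forecast that the path would run in one stage holds: along the path the bonds change in one stage. And do N6-N4 and C2-N8 change together or one after the other? The forecast that N6-N4 would change before C2-N8 along the path has the numbers leaning its way: they put N6-N4 ahead, though not by enough on every measure for a firm call.

Beyond the transition state, the same two ring bonds remain the thing to watch. 73% into the stretch of the path in which the bonds change, the electronic energy at B3LYP-D3(BJ)/def2-SVP in the gas phase stands at 41.0 kcal/mol above the minimum at the reactant end of the path; C2-N8 is 2.06 Å long (bond order 0.26), N6-N4 is 2.27 Å long (0.21). The point at 73% of that stretch is not the path's end: its energy stands 16.5 kcal/mol above the minimum at the product end of the path. The calculation gives a 24.5 kcal/mol reaction energy in electronic energy between the minima at the two ends of the path at B3LYP-D3(BJ)/def2-SVP in the gas phase.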